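How high is the barrier when this carboxylate meets bromomethane? Note to self: read the structures before touching any number.

`c1(C)onc(C)c1CCOc1cc2CC[C@H]([C@H]([C:6](=O)[O-:4])CC)c2cc1.[CH3:5][Br:3]>>C(Cc1c(C)noc1C)Oc1cc2CC[C@H]([C@H]([C:6](=O)[O:4][CH3:5])CC)c2cc1.[Br-:3]`

What happens here is a substitution of halide by a carboxylate.

What has to change? O4-C5 forms and C5-Br3 breaks. O4 is one of the two oxygens on C6 and bears the formal negative charge. C5 is a methyl carbon: three hydrogens and the bromine, nothing else on it. The substrate is the large anion on the left, the bromomethane its partner. In the substrate, C6 hangs on a carbon that also carries an ethyl group and a ring carbon. That ring has five members and is fused to a benzene ring, which bears an ether chain ending in a dimethylisoxazole. No drawn bond in that chain changes.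

Open questions. How long are the two reacting bonds at the saddle point? What bond order does each have there? Which partner gives up charge? And what about C6-O4, drawn as a single bond on both sides?

Lengths first. The optimised structure shows O4-C5 measuring 2.02 Å and C5-Br3 at 2.37 Å in the transition state. The yardsticks are C5-Br3 measuring 1.97 Å at the start of the path and O4-C5 measuring 1.44 Å at the end of the path.

On to bonding: Wiberg bond orders and charges were computed with GFN2-xTB. The two reacting bonds show a bond order of 0.32 for O4-C5 at the saddle and a bond order of 0.57 for C5-Br3. C6-O4 comes in with a bond order of 1.38 for C6-O4.

Now the charge. The substrate has given up charge at the transition state, and the bromomethane has taken up charge at the transition state.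

Now the height.

The origin of both geometries and energies is the neural network potential OrbMol v2. For the energies, barriers start from the partners' complex, in gas-phase free energy (Grimme's treatment of low modes, 298 K, 1 atm), save where noted. The step has a barrier that comes to 12.9 kcal/mol. The barrier comes from a single starting conformer. The potential approximates ωB97M-V with def2-TZVPD.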